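Notes to self on the ring closure of `[H]/[N:1]=[C:5](\C)C(N)C[CH:2]=O` to `C[CH:5]1C(N)C[C:2](=O)[NH:1]1`.

The reacting atoms form a ring of four: N1, C2, H2 and C5. N1 and C5 are the two ends of the imine double bond. C2 is the aldehyde carbon and H2 is the hydrogen it carries. Going round the ring, the list of changes reads like this. N1-C2 forms, which joins the imine nitrogen to the carbonyl carbon. C2-H2 breaks. C5-H2 forms, and the hydrogen ends up on the carbon that also bears the methyl group. C5-N1 drops to a single bond. The carbonyl oxygen stays on C2 throughout, and N1 keeps its own hydrogen. In the drawn product the chain between C5 and C2, meaning the carbon with the amino group and the methylene carbon, completes a five-membered lactam with N1.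

Questions I want answered as I walk the path. Where do the atoms stand at the start of the stretch in which the bonds change, and what is the energy there? Where does the transition state lie? How high is the barrier? Is there a resting place on the way, or is it a single pass? Where do the atoms stand once the top is behind?

Conventions, stated once and then left alone: by bond order is meant the Wiberg bond order in the IAO basis, by charge the IAO charge. Likewise, energies are given in electronic energy at B3LYP-D3(BJ)/def2-SVP in the gas phase, unless something else is named, and a barrier is counted from the minimum at the reactant end of the path.

Start at the reactant end and look at three things: the gap between N1 and C2, the aldehyde bond C2-H2, and the distance from H2 to C5. In the calculation, 2% into the stretch of the path in which the bonds change, the electronic energy at B3LYP-D3(BJ)/def2-SVP in the gas phase stands at 27.0 kcal/mol above the minimum at the reactant end of the path; C5-H2 is 2.22 Å long (bond order 0.00), N1-C2 is 2.06 Å long (0.19), C2-H2 is 1.14 Å long (0.87).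

Next thing to locate is the top. On the computed path, the transition state lies at 48% of the stretch of the path in which the bonds change. On its character, judged by how far the bond changes have come, the transition state is central. For the separate bonds I just keep the markers side by side: N1-C2 reaches half of its change at 48% of the stretch of the path in which the bonds change, C2-H2 reaches half of its change at 49% of that stretch, and C5-H2 reaches half of its change at 55% of that stretch.

As for a resting place, the path runs in one stage.

Now the height. The climb to the saddle point comes out as a 58.5 kcal/mol barrier in electronic energy above the minimum at the reactant end of the path at B3LYP-D3(BJ)/def2-SVP in the gas phase. Single points on the same geometries give a 59.5 kcal/mol barrier in electronic energy above the minimum at the reactant end of the path at ωB97M-V/def2-TZVP//B3LYP-D3(BJ)/def2-SVP in the gas phase.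

Past the top, look again at the same three contacts, and ask in particular which carbon now holds H2 and how long the new ring bond at N1 is. Here the calculation finds that 75% into the stretch of the path in which the bonds change, the electronic energy at B3LYP-D3(BJ)/def2-SVP in the gas phase stands at 18.0 kcal/mol above the minimum at the reactant end of the path; C5-H2 is 1.14 Å long (bond order 0.87), N1-C2 is 1.61 Å long (0.87), C2-H2 is 1.89 Å long (0.03).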